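The forecaster could see the drawn structures, the list of bonds that change, and the method to be used. It could see no energy, no distance and no bond order from the calculation.

What do the structures say? The reactant is `[H]/N=[CH:4]/[O:7][CH:1](N)[OH:9]`. C1 bears an amino group, the hydroxyl oxygen O9 and the bridging oxygen O7. O7 links C1 to C4, and C4 is double-bonded to an imine nitrogen. The products are `N[CH:1]=[O:7]` and `[H]/N=[CH:4]/[OH:9]`. To get there, C4-O9 forms, C4-O7 breaks and C1-O9 breaks. O7 stays on C1, and C1-O7 rises to a double bond. The hydroxyl hydrogen stays on O9 throughout. The reacting atoms C1, O7, C4 and O9 make up a ring of four atoms at the transition state.

How high did the forecaster think the barrier would be? The forecaster reasoned that a four-centre exchange should be costly, because the forming and breaking bonds could not line up well. It thought two features would soften the cost. The imine nitrogen was expected to take up electron density as O9 approaches C4. The amino group on C1 was expected to feed the developing carbonyl group and so to ease the departure of O9. The forecaster reasoned that no proton relay would help, since the hydrogen on O9 is only carried along.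

Where on the path did it place the saddle point? The forecaster mistakenly held that both sides carry the same kinds of bonds and groups, when in fact only the product side has a carbonyl group, and so it argued that the exchange should be close to thermoneutral. From that it expected a central transition state.

What of the two breaking bonds? Both were expected to be stretched but not severed. The forecaster thought C1-O9 would be the longer of the two, since it judged this bond the weaker one and expected the carbonyl group on C1 to develop early.

Now the calculation, beginning with geometry. In the optimised reactant there is a C4-O7 distance of 1.33 Å at the reactant end of the path, and the saddle point has a C4-O7 distance of 1.59 Å at the transition state. On this bond, the forecast of 1.85 Å for C4-O7 came out 0.26 Å too long.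

The other breaking bond starts from a C1-O9 distance of 1.38 Å at the reactant end of the path. The saddle-point structure shows a C1-O9 distance of 1.94 Å at the transition state. The forecast of 1.90 Å for C1-O9 came out 0.04 Å too short, which counts as a hit.

The new bond was given no guess. The computed structures have a C4-O9 distance of 1.73 Å and a C4-O9 distance of 1.35 Å at the product end of the path.

How far have the bonds come in electronic terms? A word on definitions: the charges are IAO charges and the bond orders are of Wiberg's kind, in the IAO basis, at B3LYP-D3(BJ)/def2-SVP. By that count C4-O9 has made 49% of its change in bond order at the transition state, and C4-O7 has made 45% of its change in bond order. For the third bond, C1-O9 has made 66% of its change in bond order. The bond that only changes its order shows a C1-O7 bond order of 1.22. Over the whole set, on average the three forming and breaking bonds stand at 53% of their change in bond order. As to the place of the saddle point on the path, the blind forecast that the transition state would be central holds: the saddle point is central.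

Do the charges on the two oxygens move? The calculation has O9 with a charge of -0.55 e at the reactant end of the path and O9 with a charge of -0.60 e at the transition state. The bridging oxygen appears as O7 with a charge of -0.34 e at the reactant end of the path and O7 with a charge of -0.40 e at the transition state.

What remains is the energy. The convention comes before the number: unless something else is named, an energy here is an electronic energy at M06-2X/def2-TZVP on geometries from B3LYP-D3(BJ)/def2-SVP in the gas phase, and a barrier is counted from the minimum at the reactant end of the path. Between the two ends the calculation finds a -3.3 kcal/mol reaction energy in electronic energy between the minima at the two ends of the path at M06-2X/def2-TZVP//B3LYP-D3(BJ)/def2-SVP in the gas phase. The climb to the four-membered saddle point is a barrier in electronic energy above the minimum at the reactant end of the path at M06-2X/def2-TZVP//B3LYP-D3(BJ)/def2-SVP in the gas phase that comes to 63.2 kcal/mol. For the height, the blind forecast of 38.0 kcal/mol for the barrier in electronic energy above the minimum at the reactant end of the path at M06-2X/def2-TZVP//B3LYP-D3(BJ)/def2-SVP in the gas phase came out 25.2 kcal/mol too low.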